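Question: what barrier does the step `C=[C:7]=[CH:5][CH:6](N)[CH2:2][CH3:4]>>C=[CH:7]/[CH:5]=[CH:6]\N.[CH2:4]=[CH2:2]` have in two kinds of calculation, where does it stand among the steps of its class, and what is to be allowed for on a next step of that class?

As drawn, the reactant `C=[C:7]=[CH:5][CH:6](N)[CH2:2][CH3:4]` carries an amino group and an ethyl group on C6, and C6 stands next to C5, the substituted end of an allene unit whose central carbon is C7. A class here gathers steps in which the same bonds change; in this step a carbon-hydrogen bond forms, a carbon-carbon bond breaks, a carbon-hydrogen bond breaks, two carbon-carbon single bonds become double bonds and a carbon-carbon double bond becomes a single bond; its fellow members are steps that start from one molecule, from two public data sets, recomputed here. Membership goes by the changing bonds and by which of them share an atom, not by what else the molecule bears; the largest member has 10 non-hydrogen atoms.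

The reactant is one open chain of six carbons. C4 is the methyl carbon of the ethyl group and carries H4; C2 is a methylene carbon bonded to C6 and C4. C5 and C6 each bear one hydrogen, and C7 bears none, with double bonds to C5 and to the terminal methylene carbon. H4 passes from C4 to C7: C7-H4 forms and C4-H4 breaks. C6-C2 breaks. C2-C4 rises to a double bond, C6-C5 rises to a double bond, and C5-C7 drops to a single bond. At the saddle point H4, C7, C5, C6, C2 and C4 form a ring of six atoms. Two molecules result: ethene, `[CH2:4]=[CH2:2]`, from C2 and C4, and the diene `C=[CH:7]/[CH:5]=[CH:6]\N`, with the former H4 now on C7 and the amino group on a new double bond at C6.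

Electronic energies in the gas phase, barriers from the minimum at the reactant end of the path; both levels on geometries from B3LYP-D3(BJ)/def2-SVP. Between B3LYP-D3(BJ)/def2-SVP and ωB97M-V/def2-TZVP this step's barrier moves by +7.1 kcal/mol: from 51.5 kcal/mol to 58.6 kcal/mol. In its class, 50 steps computed alike, the same change comes to +6.9 kcal/mol in the median and to between +5.2 kcal/mol and +10.1 kcal/mol in eight of ten: this step lies inside that span. Add the class's median to a barrier at B3LYP-D3(BJ)/def2-SVP: in eight of ten or more of these steps the sum lay within 3.2 kcal/mol of the barrier at ωB97M-V/def2-TZVP; on a next step of the class allow for as much. With nothing added this step's barriers at B3LYP-D3(BJ)/def2-SVP and at ωB97M-V/def2-TZVP lie 7.1 kcal/mol apart; once the median is added the distance is 0.2 kcal/mol (the sum: 58.4 kcal/mol): within the allowance. This step belongs to the 50 steps counted.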